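`C=C[C:3](O)([C-:4]=[NH2+:6])[C:1](=O)O`

On C3 of the reactant sit a hydroxyl group, a vinyl group and a carboxylic acid group, joined through its carbon C1; the neighbouring atom C4 carries N6: `C=C[C:3](O)([C-:4]=[NH2+:6])[C:1](=O)O>>C=C/[C:3](O)=[C:4](/[C:1](=O)O)[NH2:6]`. The steps of one class all share one pattern of changing bonds between the same elements; in this step a carbon-carbon bond forms, a carbon-carbon bond breaks, a carbon-carbon single bond becomes a double bond and a carbon-nitrogen double bond becomes a single bond; the members are steps that start from one molecule, taken from a public data set and computed anew. The sorting looks at the changing bonds and at which of them share an atom, at nothing beyond in the molecule; the members hold up to 10 non-hydrogen atoms.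

What does each reacting atom hold at the start? C3 has four bonds to non-hydrogen atoms and bears no hydrogen. C4 is drawn with a formal negative charge, also bears no hydrogen, and is joined to N6 by a double bond. N6 is drawn with a formal positive charge and two hydrogens, and the two charges cancel over the molecule. C1 is double-bonded to one oxygen and single-bonded to a hydroxyl oxygen.

Which bonds change? C1-C3 breaks and C1-C4 forms, in the same step, and the acid group passes from C3 to C4. C4-N6 drops to a single bond, and C3-C4 rises to a double bond.

What shape do the reacting atoms take at the saddle point? C1, C3 and C4 form a ring of three atoms there, and N6 lies outside it.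

What does the product bear? C3 has the hydroxyl and vinyl groups beside its double bond, C4 has the acid group and N6 as an uncharged amino group, and no formal charge remains.

Electronic energies in the gas phase, barriers from the minimum at the reactant end of the path; both levels on geometries from B3LYP-D3(BJ)/def2-SVP. The barrier of this step: 25.3 kcal/mol at M06-2X/def2-TZVP; 27.2 kcal/mol at ωB97M-V/def2-TZVP; the move, +1.9 kcal/mol. That move has a median of +2.1 kcal/mol in its class (137 steps computed alike) and runs from +1.2 kcal/mol to +2.8 kcal/mol in eight of ten: this step lies inside that span. What carries over to a next step computed alike is the barrier at M06-2X/def2-TZVP plus the class's median, with an allowance of 0.9 kcal/mol, as an estimate of the barrier at ωB97M-V/def2-TZVP: in the class itself that held for eight of ten or more of the steps. This step's own barriers, 25.3 kcal/mol at M06-2X/def2-TZVP and 27.2 kcal/mol at ωB97M-V/def2-TZVP, differ by 1.9 kcal/mol; once the median is added the distance is 0.2 kcal/mol (the sum: 27.4 kcal/mol): within the allowance. This step is one of the 137 steps counted.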